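`C[C:7](N/[CH:6]=[CH:3]/C)=[O:8]`

Let us begin with the bonds, and you can follow them on the drawing as I name them. Two bonds have to be made: C7-C6 forms and C3-O8 forms. Two bonds that are drawn double in the starting material are drawn single in the product: C6-C3 drops to a single bond, and C7-O8 drops to a single bond. Here is the whole change with its labels: `C[C:7](N/[CH:6]=[CH:3]/C)=[O:8]>>C[C:7]12N[CH:6]1[CH:3](C)[O:8]2`.

What do you have in hand at the start? The reactant `C/[CH:3]=[CH:6]/N[C:7](C)=[O:8]` is an open chain. C7 is the carbonyl carbon, it carries a methyl group and O8, and it is joined through the nitrogen to C6. C6 is doubly bonded to C3, and C3 carries the other methyl group. Now trace the four reacting atoms in turn: C7, C6, C3, O8 and back to C7. That is a ring of four atoms, and it is the ring that the reacting atoms form in the transition state. In the product `C[CH:3]1[O:8][C:7]2(C)N[CH:6]12` this four-membered ring is closed, and C7, the nitrogen and C6 make up a three-membered ring that shares the C7-C6 edge with it.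

So what is open? Three things. How high is the barrier? Where on the path does the transition state lie? And do the bonds change in one go or in separate stages?

Two conventions, and then we walk. On energies, unless something else is named, an energy here is an electronic energy at B3LYP-D3(BJ)/def2-SVP in the gas phase, and a barrier is counted from the minimum at the reactant end of the path. On bonding, bond orders are Wiberg bond orders in the IAO basis and charges are IAO charges.

Start near the reactant end of the stretch and look at the two gaps that have to close, the one between the two carbons and the one between carbon and oxygen. The calculation gives this much: at 2% of the stretch of the path in which the bonds change the electronic energy at B3LYP-D3(BJ)/def2-SVP in the gas phase is 60.2 kcal/mol above the minimum at the reactant end of the path, with C7-C6 at 2.01 Å (bond order 0.08), C3-O8 at 2.31 Å (0.06).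

Where do you look next? Keep your eye on the same two distances and their bond orders, and ask where the energy reaches its top. According to the calculation, the transition state comes at 50% of the stretch of the path in which the bonds change. At that place, at 50% of the stretch of the path in which the bonds change the electronic energy at B3LYP-D3(BJ)/def2-SVP in the gas phase is 91.6 kcal/mol above the minimum at the reactant end of the path, with C7-C6 at 1.71 Å (bond order 0.54), C3-O8 at 2.04 Å (0.40).

How does that place the saddle point among the bond changes? In the calculation, judged by how far the bond changes have come, the transition state is central.

And the question of stages? The calculation finds that along the path the bonds change in one stage. For each new bond you can also ask where its own midpoint falls: C7-C6 is half changed at 46% of the stretch of the path in which the bonds change, and C3-O8 is half changed at 54% of that stretch.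

That leaves the height. The calculation gives a 91.6 kcal/mol barrier in electronic energy above the minimum at the reactant end of the path at B3LYP-D3(BJ)/def2-SVP in the gas phase. On the same geometries, the second method gives an 86.8 kcal/mol barrier in electronic energy above the minimum at the reactant end of the path at ωB97M-V/def2-TZVP//B3LYP-D3(BJ)/def2-SVP in the gas phase.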